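As drawn, `Cc1c[n:9][cH:7]o1` is a five-membered ring in which C7 stands between the ring oxygen and N9. C7 carries H7 and nothing else outside the ring; N9 carries no hydrogen. The methyl group sits on the ring carbon bonded to the oxygen on the other side, away from the reacting atoms. In `Cc1c[nH:9][c-:7][o+]1` the former H7 is found on N9, C7 is drawn with a negative formal charge and the oxygen with a positive one. The ring atoms keep their neighbours throughout. Two bonds change in this one step: C7-H7 breaks and N9-H7 forms. C7 and N9 are directly bonded, so the hydrogen passes between adjacent atoms, and at the saddle point the reacting atoms C7, H7 and N9 form a ring of three atoms.

The saddle point and the minima on either side of it were optimised at B3LYP-D3(BJ)/def2-SVP in the gas phase; every other level discussed below is a single point on those structures. How high is the climb for a hydrogen shift between neighbouring atoms, and what does the charge-separated product cost? How does each number move when the level is changed? For what comes next, energies are given in electronic energy at B3LYP-D3(BJ)/def2-SVP in the gas phase, unless something else is named, and a barrier is counted from the minimum at the reactant end of the path.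

At the level of the geometries the calculation gives a barrier of 74.4 kcal/mol in electronic energy above the minimum at the reactant end of the path at B3LYP-D3(BJ)/def2-SVP in the gas phase. For the product it gives a reaction energy of 30.2 kcal/mol in electronic energy between the minima at the two ends of the path at B3LYP-D3(BJ)/def2-SVP in the gas phase.

The second functional, with the triple-zeta basis set, comes next. Here the calculation gives a barrier of 73.2 kcal/mol in electronic energy above the minimum at the reactant end of the path at M06-2X/def2-TZVP//B3LYP-D3(BJ)/def2-SVP in the gas phase. Against the level of the geometries, going from B3LYP-D3(BJ)/def2-SVP to M06-2X/def2-TZVP//B3LYP-D3(BJ)/def2-SVP, in electronic energy in the gas phase, lowers the barrier, counted from the minimum at the reactant end of the path, by 1.2 kcal/mol. The product end is found with a reaction energy of 29.2 kcal/mol in electronic energy between the minima at the two ends of the path at M06-2X/def2-TZVP//B3LYP-D3(BJ)/def2-SVP in the gas phase.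

The third functional uses the same basis set as the second. For the product end the calculation gives a reaction energy of 28.4 kcal/mol in electronic energy between the minima at the two ends of the path at ωB97M-V/def2-TZVP//B3LYP-D3(BJ)/def2-SVP in the gas phase. For the climb it gives a barrier of 71.9 kcal/mol in electronic energy above the minimum at the reactant end of the path at ωB97M-V/def2-TZVP//B3LYP-D3(BJ)/def2-SVP in the gas phase. Set beside the first value, going from B3LYP-D3(BJ)/def2-SVP to ωB97M-V/def2-TZVP//B3LYP-D3(BJ)/def2-SVP, in electronic energy in the gas phase, lowers the barrier, counted from the minimum at the reactant end of the path, by 2.5 kcal/mol.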